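Read the two lactones as drawn before asking anything about energy. The trifluoromethyl member starts from `CO[C:11]1=[CH:1][C@H:9]2[C:6](=O)[O:7][C@@H:5]1[C:8](C)=[C:2]2C(F)(F)F`, and the methoxy member starts from `CO[C:11]1=[CH:1][C@@H:9]2[C:6](=O)[O:7][C@H:5]1[C:8](C)=[C:2]2OC`. Each molecule has a six-membered carbon ring, bridged by a lactone unit. C5 carries the ring oxygen O7, and C9 carries the carbonyl carbon C6. Both members have a methoxy group on C11 and a methyl group on C8. The one thing changed is the group on C2, except that the two skeletons are drawn as mirror images, which makes no difference to the energies.

Now the reaction, written out for the trifluoromethyl member: `CO[C:11]1=[CH:1][C@H:9]2[C:6](=O)[O:7][C@@H:5]1[C:8](C)=[C:2]2C(F)(F)F>>CO[c:11]1[cH:1][cH:9][c:2](C(F)(F)F)[c:8](C)[cH:5]1.O=[C:6]=[O:7]`. The methoxy member does the same thing: `CO[C:11]1=[CH:1][C@@H:9]2[C:6](=O)[O:7][C@H:5]1[C:8](C)=[C:2]2OC>>CO[c:11]1[cH:1][cH:9][c:2](OC)[c:8](C)[cH:5]1.O=[C:6]=[O:7]`. C5-O7 and C9-C6 break, carbon dioxide leaves, and the carbon ring ends up as a benzene ring. C2 is bonded directly to C9, one of the two atoms that loses a bond. C2 is also double-bonded to C8, and C8 is bonded to C5, the other atom that loses a bond. The varied group therefore sits next to a reacting atom, and it also stands at the far end of a short chain from C5.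

The forecaster expected the carbon-oxygen bond to stretch in the lead. As that bond stretched, C5 should turn electron poor, and the deficit should spread over C5, C8 and C2. A methoxy group on C2 should feed that allylic unit through its lone pair and steady the transition state. The forecaster reasoned that a trifluoromethyl group would pull electrons away from the same unit. The forecaster concluded that the methoxy member should have the lower barrier, and it guessed a size for the gap.

For the energies, the level is ωB97M-V/def2-TZVP//B3LYP-D3(BJ)/def2-SVP in the gas phase and the energies are given in electronic energy, unless something else is named; a barrier is counted from the reactant at its lowest located minimum. On the two barriers, the blind forecast that the methoxy member would have the lower barrier holds: the barrier in electronic energy above the reactant at its lowest located minimum at ωB97M-V/def2-TZVP//B3LYP-D3(BJ)/def2-SVP in the gas phase for the methoxy member, 17.1 kcal/mol, is lower than that for the trifluoromethyl member, 24.5 kcal/mol. The blind forecast of 3.0 kcal/mol for the gap by which the methoxy member would lie below the other, both barriers taken in electronic energy above the reactant at its lowest located minimum at ωB97M-V/def2-TZVP//B3LYP-D3(BJ)/def2-SVP in the gas phase, came out 4.4 kcal/mol too small. The barrier in electronic energy above the reactant at its lowest located minimum at ωB97M-V/def2-TZVP//B3LYP-D3(BJ)/def2-SVP in the gas phase of the trifluoromethyl member lies 7.4 kcal/mol above that of the methoxy member.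

Now to the transition states themselves, and to what each breaking bond is doing there. Charges are IAO charges and bond orders are Wiberg bond orders in the IAO basis, at B3LYP-D3(BJ)/def2-SVP. C5-O7 is further along than C9-C6 at the transition state of the trifluoromethyl member, and the two breaking bonds have made 40% of their change in bond order on average at the transition state of the trifluoromethyl member. Turning to the other member, at the transition state of the methoxy member, C9-C6 is less advanced than C5-O7, and the two breaking bonds have made 35% of their change in bond order on average at the transition state of the methoxy member. How evenly do the two bonds change? The synchronicity at the transition state of the methoxy member, 0.56, is smaller than that at the transition state of the trifluoromethyl member, 0.73. As for where each saddle point stands on the path, the transition state of the trifluoromethyl member is central, and the transition state of the methoxy member is early.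

Next come the atoms. C9 is bonded to C2, the carbon that carries the varied group. At this atom, the charge on C9 at the transition state of the trifluoromethyl member, -0.17 e, is more positive than that at the transition state of the methoxy member, -0.20 e. At the oxygen end of the breaking carbon-oxygen bond, the trifluoromethyl member has O7 with a charge of -0.40 e at the transition state of the trifluoromethyl member, and the methoxy member has O7 with a charge of -0.42 e at the transition state of the methoxy member. The two members are about the same in the charge on C5 and the charge on C6, all at the transition state.

The step ends with carbon dioxide and the benzene ring in both members, and the reaction energy in electronic energy between the separate, relaxed molecules of the two sides at ωB97M-V/def2-TZVP//B3LYP-D3(BJ)/def2-SVP in the gas phase for the methoxy member, -42.2 kcal/mol, and that for the trifluoromethyl member, -42.4 kcal/mol, are about the same. Last comes the method that built the geometries: the barrier in electronic energy above the reactant at its lowest located minimum at B3LYP-D3(BJ)/def2-SVP in the gas phase for the trifluoromethyl member, 19.1 kcal/mol, is higher than that for the methoxy member, 12.6 kcal/mol.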